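Which bonds does the step `C[c:1]1[n:7][n:5][cH:10][n:6][n:11]1.COC[C:3]#[C:4]C>>COC[C:3]1=[C:4](C)[C@H:10]2[N:5]=[N:7][C@:1]1(C)[N:11]=[N:6]2` have to make and break, and what stands at its reacting atoms?

The step drawn here, read from left to right, is a Diels-Alder reaction of an azine with an alkyne.

Two bonds form, C1-C3 and C10-C4, and the drawing breaks no bond outright. The azine on the left is a tetrazine, a six-membered ring of two carbons and four nitrogens. Its partner is an open-chain alkyne with an ether oxygen in one substituent. C1-C3 joins the azine carbon that bears a methyl group to the alkyne carbon that bears a methoxymethyl group. C10-C4 joins the azine carbon that bears a hydrogen to the alkyne carbon that bears a methyl group. The product is one bicyclic molecule with C1 and C10 as its bridgeheads, linked by three bridges of two atoms each. One bridge is the former alkyne unit: C3-C4 drops to a double bond. In the former azine ring, C1-N7, C1-N11, N5-C10 and N6-C10 each drop to a single bond. N7-N5 and N11-N6 each rise to a double bond, and these two make up the other bridges.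

A reaction energy is the difference between the separate, relaxed molecules of the two sides; one set of geometries, optimised at B3LYP-D3(BJ)/def2-SVP, serves both levels; all energies are electronic energies in the gas phase.

At B3LYP-D3(BJ)/def2-SVP this step's reaction energy is -40.5 kcal/mol; at B3LYP-D3(BJ)/def2-TZVP it is -34.4 kcal/mol: a shift of +6.1 kcal/mol.

For this class (182 counted steps), the median shift is +5.2 kcal/mol, with eight of ten between +4.1 kcal/mol and +6.1 kcal/mol; this step is among those counted and lies at the upper end of that span.

For a further step of this class, add 5.2 kcal/mol to its reaction energy at B3LYP-D3(BJ)/def2-SVP to estimate the one at B3LYP-D3(BJ)/def2-TZVP, with a margin of 1.1 kcal/mol, that span's farthest reach from its median; it is the shift's spread that the margin measures: how near either level comes to the true value is another matter.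

For this step the rule yields -40.5 kcal/mol plus 5.2 kcal/mol, that is -35.3 kcal/mol, where B3LYP-D3(BJ)/def2-TZVP gives -34.4 kcal/mol; the two values lie 0.9 kcal/mol apart, inside the margin; if the 5.2 kcal/mol is left out, the gap comes to 6.1 kcal/mol.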